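The bonds to be made and broken in `CO[C:1]1=[CH:7][C@@H:2](c2ccncc2)[C:5]1=O>>CO[C:1](/[CH:7]=[CH:2]\c1ccncc1)=[C:5]=O` are four, named by their labels: C5-C2 breaks, C5-C1 rises to a double bond, C7-C2 rises to a double bond, and C1-C7 drops to a single bond. The reactant is a cyclobutenone, a four-membered ring of C1, C7, C2 and C5. C5 is the carbonyl carbon, C1 and C7 share the ring's double bond, and C2 is the saturated ring carbon. C1 bears the methoxy group, C7 a single hydrogen, and C2 a hydrogen and a six-membered ring with one nitrogen atom. C2 is the one stereocentre of the drawn reactant.

Of the ring's three single bonds, C5-C2 is the one that breaks. That opens the ring and leaves a chain of four carbons, C2, C7, C1 and C5, with the oxygen at its end. C2 and C5 have each lost a bond and take up no new neighbour, so each makes up its valence along the chain: C2 through a double bond to C7, C5 through a double bond to C1. C1 and C7 now have a bond too many between them, and C1-C7 drops to a single bond. The result is a ketene: C5 carries double bonds to C1 and to its oxygen, and the chain runs on through C7 to C2 as an alkene bearing the nitrogen ring. The drawn product has C1 and the nitrogen ring on the same side of C7-C2, and it has no stereocentre. No hydrogen moves, and the methoxy group stays on C1 throughout. What remains is how high the saddle point between these two structures stands.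

No structure was relaxed in a solvent: each number there rests on single points at the gas-phase geometries and is set against the gas phase; energies are electronic, at B3LYP-D3(BJ)/def2-SVP, the barrier counted from the minimum at the reactant end of the path; 0.5 kcal/mol or less counts as about the same. For this ring opening the calculation finds a barrier of 28.5 kcal/mol in the gas phase. C5 bears the carbonyl oxygen in both drawn structures. For acetonitrile, the conductor-like model raises the barrier by 0.2 kcal/mol; SMD raises it by 0.4 kcal/mol: both count as about the same as in the gas phase. The nitrogen ring stands on C2 through the ring carbon opposite its nitrogen. For toluene, the conductor-like model raises the barrier by 0.1 kcal/mol; SMD raises it by 0.5 kcal/mol: both count as about the same as in the gas phase. Between the two solvents in the conductor-like model the barrier differs by 0.1 kcal/mol, which counts as about the same. The charges are IAO charges. The labelled atoms are C1, which bears the methoxy group, C7, C2, which bears the nitrogen ring, and the carbonyl carbon C5; at them C5-C2 breaks, C5-C1 rises to a double bond, C7-C2 rises to a double bond and C1-C7 drops to a single bond. The labelled atoms bear about as much charge, whatever its sign, at the transition state as at the reactant end of the path. Take 100 steps computed alike whose labelled atoms bear about as much charge, signs aside, at the transition state: acetonitrile in the conductor-like model lowers the barrier in 51 of them, leaves it about the same in 33 and raises it in 16; this step is among the 33 with about the same barrier; in SMD acetonitrile leaves this step's barrier about the same.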